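`C[Si:8](C)(C)[C:1](c1ccc(C(F)(F)F)cc1)=[O:7]`

A: Let's start from the drawing. C1 is a carbonyl carbon with O7 doubly bonded to it. Si8 sits on C1 and carries three methyl groups. The other group on C1 is a phenyl ring with a trifluoromethyl group para to C1. The reaction as drawn is `C[Si:8](C)(C)[C:1](c1ccc(C(F)(F)F)cc1)=[O:7]>>C[Si:8](C)(C)[O:7][C:1]c1ccc(C(F)(F)F)cc1`.

B: And on the right?

A: Si8 now sits on O7, and C1 keeps the ring and O7. So Si8-O7 forms, Si8-C1 breaks, and C1-O7 drops to a single bond.

As drawn, from left to right, this step is a 1,2-shift of silicon from carbon to oxygen in an acylsilane.

B: What would one expect from the structures alone?

A: The forecaster reasoned that a siloxycarbene would lie clearly uphill of the reactant. It concluded that the transition state should be late.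

B: And the height of the climb?

A: The forecaster reasoned that the strong bond from silicon to oxygen would drive the shift and would limit the barrier. The trifluoromethyl group was expected to make the carbene centre poorer and to add a little to the cost.

B: Which bond should move ahead of the other?

A: Silicon should lean toward O7 and should bond to it partly, with Si8-C1 expected to stay largely intact at that stage. The forecaster pictured a bridged arrangement between C1 and O7. It concluded that Si8-O7 would change before Si8-C1.

B: Any hidden event along the way?

A: The forecaster assumed that nothing in the structures pointed to an intermediate, and it assumed a single smooth rise and fall.

B: Then let's follow the path. What are the terms?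

A: Energies are given in electronic energy at B3LYP-D3(BJ)/def2-SVP in the gas phase, unless something else is named, and a barrier is counted from the minimum at the reactant end of the path. Bond orders are Wiberg bond orders in the IAO basis. For Si8-O7 and Si8-C1, at 25% of the stretch of the path in which the bonds change the electronic energy at B3LYP-D3(BJ)/def2-SVP in the gas phase is 35.5 kcal/mol above the minimum at the reactant end of the path, with Si8-O7 at 1.94 Å (bond order 0.33), Si8-C1 at 2.00 Å (0.56).

B: Where does the transition state lie?

A: The transition state comes at 32% of the stretch of the path in which the bonds change. The blind forecast that the transition state would be late does not hold: judged by how far the bond changes have come at the transition state, 51% on average (under 40% early, over 60% late), the transition state is central; the per cent of the stretch says where it lies on the way, which is another measure.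

B: How high is it?

A: The climb comes out as a barrier in electronic energy above the minimum at the reactant end of the path at ωB97M-V/def2-TZVP//B3LYP-D3(BJ)/def2-SVP in the gas phase that comes to 29.2 kcal/mol. Next to it stands a barrier in electronic energy above the minimum at the reactant end of the path at B3LYP-D3(BJ)/def2-SVP in the gas phase that comes to 35.8 kcal/mol. The blind forecast of 31.0 kcal/mol for the barrier in electronic energy above the minimum at the reactant end of the path at B3LYP-D3(BJ)/def2-SVP in the gas phase was 4.8 kcal/mol too low.

B: Do Si8-O7 and Si8-C1 change together or one after the other?

A: The blind forecast that Si8-O7 would change before Si8-C1 along the path stays open: the calculation does not settle it.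

B: What shape does the path take?

A: The forecast that the path would run in one stage does not hold: the path runs in two stages through a single transition state, with no minimum between them.

B: Where do Si8-O7 and Si8-C1 stand at the close of the stretch?

A: At 100% of the stretch of the path in which the bonds change the electronic energy at B3LYP-D3(BJ)/def2-SVP in the gas phase is 30.2 kcal/mol above the minimum at the reactant end of the path, with Si8-O7 at 1.77 Å (bond order 0.62), Si8-C1 at 2.47 Å (0.08). At 100% of that stretch the path is not yet at its end: the energy there lies 2.0 kcal/mol above the minimum at the product end of the path. The calculation gives a 28.2 kcal/mol reaction energy in electronic energy between the minima at the two ends of the path at B3LYP-D3(BJ)/def2-SVP in the gas phase.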